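`C[N:2]1C[CH:7]1[OH:5].[H]/[N:8]=[N:1]\[H]`

Notes to self, hydroxyaziridine plus diazene. The ring in which the bonds change runs N2, C7, O5, H5, N8, N1 and back to N2: at the saddle point the reacting atoms form a ring of six. The reactants are `C[N:2]1C[CH:7]1[OH:5]` and `[H]/[N:8]=[N:1]\[H]`, the product is `C[N:2](C[CH:7]=[O:5])[NH:1][NH2:8]`.

Reading the drawn structures: N2 and C7 are neighbours in the three-membered ring of the aziridine, and C7 carries the hydroxyl group O5-H5. N2-C7 breaks, which opens that small ring. N2-N1 forms, tying the ring nitrogen to one end of the diazene. O5-H5 breaks and N8-H5 forms, so the hydroxyl hydrogen ends up on the other diazene nitrogen. C7-O5 rises to a double bond, giving the aldehyde end of the product. N1-N8 drops to a single bond. Two bonds form, two break, all in the same step.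

The saddle point and the minima on both sides were optimised at B3LYP-D3(BJ)/def2-SVP; the other two levels are single points on those structures. Convention for everything below: energies are given in electronic energy at B3LYP-D3(BJ)/def2-SVP in the gas phase, unless something else is named, and a barrier is counted from the separated molecules.

What is open: how high is the barrier for this step, and what does leaving the geometry's own level do to the number?

Shifts before barriers. For the Minnesota level, in electronic energy in the gas phase, the change from B3LYP-D3(BJ)/def2-SVP to M06-2X/def2-TZVP//B3LYP-D3(BJ)/def2-SVP raises the barrier, counted from the separated molecules, by 12.9 kcal/mol. For the range-separated level, in electronic energy in the gas phase, the change from B3LYP-D3(BJ)/def2-SVP to ωB97M-V/def2-TZVP//B3LYP-D3(BJ)/def2-SVP raises the barrier, counted from the separated molecules, by 12.9 kcal/mol.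

Now the barriers themselves, same order of levels: keeping the structures of the saddle point and of the minima on both sides as B3LYP-D3(BJ)/def2-SVP gave them, the barrier in electronic energy above the separated molecules in the gas phase is 16.2 kcal/mol at B3LYP-D3(BJ)/def2-SVP, 29.1 kcal/mol at M06-2X/def2-TZVP and 29.1 kcal/mol at ωB97M-V/def2-TZVP.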